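What exactly changes in this step, atom by atom, and what stands on each side of the arrow?

Let us read the groups off the drawing, `O=[c:2]1[o:4][c:5](-c2cc(F)cc(F)c2)[n:3][s:7]1>>O=[C:2]=[O:4].Fc1cc(F)cc([C:5]#[N+:3][S-:7])c1`: C2 carries a carbonyl oxygen, and C5 carries a phenyl ring with two fluorine atoms, each meta to the ring carbon attached to C5. The step drawn here, read from left to right, is a loss of carbon dioxide from a 1,3,4-oxathiazol-2-one to a nitrile sulfide.

On the left stands a single molecule, `O=[c:2]1[o:4][c:5](-c2cc(F)cc(F)c2)[n:3][s:7]1`, built on a five-membered ring. In that ring, C2 is bonded to O4 and S7, C5 to O4 and N3, and N3 to S7. On the right stand two molecules. One is carbon dioxide, `O=[C:2]=[O:4]`, with C2 between O4 and the carbonyl oxygen of the reactant. The other is the nitrile sulfide `Fc1cc(F)cc([C:5]#[N+:3][S-:7])c1`, an open chain running from C5, which keeps its aryl group, through N3 to S7, with a formal positive charge on N3 and a formal negative charge on S7. Two bonds break: C5-O4 and S7-C2. No pair of atoms that stands apart in the reactant is newly joined. C2-O4 rises to a double bond, and C5-N3 stands as a triple bond on the product side.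

All energies are electronic energies in the gas phase; each reaction energy is taken between the separate, relaxed molecules of the two sides; one set of geometries, optimised at B3LYP-D3(BJ)/def2-SVP, serves both levels. The reaction energy of this step is 18.2 kcal/mol at M06-2X/def2-TZVP, 22.8 kcal/mol at ωB97M-V/def2-TZVP: a shift of +4.6 kcal/mol. Among the 261 steps counted for this class, the median shift is +4.7 kcal/mol, with eight of ten between +4.4 kcal/mol and +5.0 kcal/mol; this step is among those counted and lies inside that span. For a further step in this class, the reaction energy at ωB97M-V/def2-TZVP is estimated as the one at M06-2X/def2-TZVP plus 4.7 kcal/mol, usually to within 0.3 kcal/mol (how far the span above reaches from its median); the margin is on the shift between the two levels alone, not on how accurate either level is. Applied to this step, the rule turns 18.2 kcal/mol into 22.9 kcal/mol (plus 4.7 kcal/mol), where ωB97M-V/def2-TZVP gives 22.8 kcal/mol, a gap of 0.1 kcal/mol, inside the margin.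

How often such an estimate holds was counted on some computed cases of the class; for further cases it may hold less often.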